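Three bonds have to be made or broken in `O=C1C[CH2:5][C@@H:3]1[OH:1]>>O=C(C[CH3:5])[CH:3]=[O:1]`: C5-H1 forms, and O1-H1 and C3-C5 break. Its class: steps of two public data sets, computed anew, in which bonds between the same elements form, break and change their order in the same pattern. The reactant, `O=C1C[CH2:5][C@@H:3]1[OH:1]`, is a cyclobutanone with one hydroxyl group on the ring. The ring as drawn has four carbon atoms: the ketone carbon, an unlabelled methylene carbon, C5 and C3. C3 stands next to the ketone carbon and carries O1, one hydrogen and the bond to C5; it is the one stereocentre of the molecule, drawn with a defined configuration. C5 is a methylene carbon with two hydrogens, bonded to C3 and to the unlabelled methylene carbon. O1 is the hydroxyl oxygen and H1 is its hydrogen, and in the reactant H1 has no bond to C5. The molecule is neutral, and no atom carries a formal charge. The ketone group stands outside the list of bonds that change. In this step H1 passes from O1 to C5, and the ring opens at C3-C5. O1-C3 rises to a double bond. At the saddle point the reacting atoms O1, C3, C5 and H1 form a ring of four atoms. The product, `[CH3:5]CC(=O)[CH:3]=[O:1]`, is an open chain and an isomer of the reactant, with no stereocentre: C5 is now a methyl carbon at the end of an ethyl group on the ketone, and C3 is an aldehyde carbon bonded directly to the ketone carbon. Barriers from the minimum at the reactant end of the path, in electronic energy, in the gas phase, on geometries optimised at B3LYP-D3(BJ)/def2-SVP. The barrier of this step: 82.1 kcal/mol at M06-2X/def2-TZVP; 81.5 kcal/mol at ωB97M-V/def2-TZVP; the move, -0.6 kcal/mol. Eight of ten of the 194 steps of its class computed alike show a move between -1.2 kcal/mol and 0.0 kcal/mol, with a median of -0.3 kcal/mol: this step lies inside that span. A small median move, -0.3 kcal/mol: what counts on a next step of this class computed alike is the allowance, 0.9 kcal/mol around the barrier at M06-2X/def2-TZVP with the median added: it held in eight of ten or more of these steps. On this step itself 82.1 kcal/mol with the median added gives 81.8 kcal/mol, 0.3 kcal/mol from the 81.5 kcal/mol at ωB97M-V/def2-TZVP: within that allowance; without the median added the miss is 0.6 kcal/mol; this step is one of the 194 steps counted.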